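Bonds to track in `[NH:9]=[NH:8].C[C:7](c1c(F)c(F)c(F)c(F)c1F)=[O:1]>>C[C@@H:7](c1c(F)c(F)c(F)c(F)c1F)[OH:1].[N:9]#[N:8]`: H9-N9 and N8-H8 break, H9-C7 and H8-O1 form. C7-O1 drops to a single bond, and N9-N8, drawn double in `[NH:9]=[NH:8]`, is drawn triple in `[N:9]#[N:8]`. Both hydrogens leave the two nitrogens of one molecule and end up on the ketone `C[C:7](=[O:1])c1c(F)c(F)c(F)c(F)c1F`, the former H9 on C7 and the former H8 on O1. C7 also carries a methyl group and a ring with five fluorines.

As drawn, from left to right, this step is a transfer of two hydrogens from cis-diimide to a carbonyl group.

Questions for myself: which number do I write down as the barrier of this step? How far does it move when the kind of energy changes? How far when the count starts somewhere else?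

Ground rules: unless something else is named, an energy here is an electronic energy at ωB97M-V/def2-TZVP on geometries from B3LYP-D3(BJ)/def2-SVP in the gas phase, and a barrier is counted from the separated molecules. My reference entry for the step is a barrier of 5.2 kcal/mol in electronic energy above the separated molecules at ωB97M-V/def2-TZVP//B3LYP-D3(BJ)/def2-SVP in the gas phase.

Now I walk through the kinds of energy, one at a time, keeping the separated molecules as zero. Zero-point energy is next on the way, and the step shows a barrier of 4.2 kcal/mol in electronic energy with zero-point energy above the separated molecules at ωB97M-V/def2-TZVP//B3LYP-D3(BJ)/def2-SVP in the gas phase. Enthalpy comes next, and here the step has a barrier of 3.1 kcal/mol in enthalpy above the separated molecules at ωB97M-V/def2-TZVP//B3LYP-D3(BJ)/def2-SVP in the gas phase. Then comes free energy with every vibration harmonic, where the step carries a barrier of 15.8 kcal/mol in free energy (harmonic, 1 atm) above the separated molecules at ωB97M-V/def2-TZVP//B3LYP-D3(BJ)/def2-SVP in the gas phase.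

Note to self on the next treatment: each vibration's entropy is taken between that of a harmonic oscillator and that of a free rotor, the softer the vibration the closer to the rotor, while the vibrational terms other than entropy stay harmonic. With that treatment the step has a barrier of 16.1 kcal/mol in free energy (low modes after Grimme, 1 atm) above the separated molecules at ωB97M-V/def2-TZVP//B3LYP-D3(BJ)/def2-SVP in the gas phase.

Last in this line is the standard state. Harmonic free energy on the molar footing gives a barrier of 14.0 kcal/mol in free energy (harmonic, 1 M) above the separated molecules at ωB97M-V/def2-TZVP//B3LYP-D3(BJ)/def2-SVP in the gas phase. The low-mode free energy on that footing gives a barrier of 14.2 kcal/mol in free energy (low modes after Grimme, 1 M) above the separated molecules at ωB97M-V/def2-TZVP//B3LYP-D3(BJ)/def2-SVP in the gas phase.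

Now the zero itself. Two partners offer two starting points. How far apart do those zeros lie? Counted from the complex of the two partners the barrier in electronic energy at B3LYP-D3(BJ)/def2-SVP in the gas phase is 8.7 kcal/mol higher than counted from the separated molecules. Keep basis-set superposition in mind: with a double-zeta basis, partners that sit close use each other's basis functions, so the complex and the saddle point both come out a few kcal/mol too low relative to the separated molecules.

Back to the convention of these notes, where the step has a barrier of 8.5 kcal/mol in electronic energy above the complex of the two partners at ωB97M-V/def2-TZVP//B3LYP-D3(BJ)/def2-SVP in the gas phase. In harmonic free energy the step shows a barrier of 7.8 kcal/mol in free energy (harmonic, 1 atm) above the complex of the two partners at ωB97M-V/def2-TZVP//B3LYP-D3(BJ)/def2-SVP in the gas phase. With the low-mode free energy the entry is a barrier of 7.3 kcal/mol in free energy (low modes after Grimme, 1 atm) above the complex of the two partners at ωB97M-V/def2-TZVP//B3LYP-D3(BJ)/def2-SVP in the gas phase.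

Where does the step lead? The path ends with a -68.2 kcal/mol reaction energy in electronic energy between the minima at the two ends of the path at ωB97M-V/def2-TZVP//B3LYP-D3(BJ)/def2-SVP in the gas phase. The calculation also gives a -58.8 kcal/mol reaction energy in electronic energy between the minima at the two ends of the path at B3LYP-D3(BJ)/def2-SVP in the gas phase.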